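Start with what is drawn. The reactant `C[C:3]12N[C:2]1(N)[CH:4]=[N:5]2` is a small bicycle: a three-membered ring and a four-membered ring that share one bond, C2-C3. C3 carries a methyl group, C2 carries an amino group. An unlabelled ring nitrogen with one hydrogen bridges C2 and C3 and closes the three-membered ring. The four-membered ring runs from C2 through C4 and N5 to C3, and C4 is drawn with a double bond to N5. The product `C[c:3]1[nH][c:2](N)[cH:4][n:5]1` is a five-membered ring made of the same five ring atoms, with the methyl and amino groups where they were.

Comparing the two drawings, only one connection is lost: C2-C3 breaks. Nothing new is joined. The remaining ring bonds stay in place and share out their electrons in a new way around the opened ring.

What would one say from the drawings alone? The forecaster reasoned that the shared bond of two fused small rings would be weak from the start. It reasoned that the lone pairs on the neighbouring nitrogens could step in as soon as that bond lengthened, so the barrier should be low. The forecaster argued that the amino group and the methyl group would cushion both ends of the bond being cut. The forecaster judged the opening to a flat five-membered ring to be a large release of energy, so the transition state should look like the reactant. It thought that no intermediate and no second event would appear, and that the motion would be a single stretch and flattening over one saddle.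

Now the calculation. A word on conventions: energies are given in electronic energy at B3LYP-D3(BJ)/def2-SVP in the gas phase, unless something else is named, and a barrier is counted from the minimum at the reactant end of the path. Also, by bond order is meant the Wiberg bond order in the IAO basis, by charge the IAO charge.

The thing to watch is the shared bond, its length and its bond order, against the energy. Near the reactant end, at 4% of the stretch of the path in which the bonds change the electronic energy at B3LYP-D3(BJ)/def2-SVP in the gas phase is 9.8 kcal/mol above the minimum at the reactant end of the path, with C2-C3 at 1.54 Å (bond order 0.86).

Next, look for the top of the hill and ask how much of the shared bond is left there. In the computed path, at 59% of that stretch the energy is 24.7 kcal/mol, with C2-C3 at 1.84 Å (bond order 0.45). That point is the saddle: the transition state lies at 59% of the stretch of the path in which the bonds change.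

The climb comes out as a barrier of 24.7 kcal/mol in electronic energy above the minimum at the reactant end of the path at B3LYP-D3(BJ)/def2-SVP in the gas phase. A single-point energy on the same geometries gives a barrier of 31.4 kcal/mol in electronic energy above the minimum at the reactant end of the path at ωB97M-V/def2-TZVP//B3LYP-D3(BJ)/def2-SVP in the gas phase.

On the height of the hill, the blind forecast of 12.0 kcal/mol for the barrier in electronic energy above the minimum at the reactant end of the path at B3LYP-D3(BJ)/def2-SVP in the gas phase came out 12.7 kcal/mol too low. The blind forecast that the transition state would be early does not hold: judged by how far the bond changes have come, the transition state is central. As to the course of the path as a whole, the forecast that the path would run in one stage holds: the path has a single stage.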